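The ring in which the bonds change has to be read off the reaction itself: `c1ccc([N-:7][N+:4]#[CH:9])cc1.CO[CH:1]=[CH2:6]>>CO[C@H:1]1[N:7](c2ccccc2)[N:4]=[CH:9][CH2:6]1`. At the saddle point the reacting atoms C9, N4, N7, C1 and C6 form a ring of five atoms. What do the drawn structures demand of those atoms? C9-C6 forms, and N7-C1 forms. C6-C1 drops to a single bond. C9-N4 is drawn triple on the left and double on the right. The phenyl group stays on N7 and the methoxy group stays on C1. The step drawn here, read from left to right, is a 1,3-dipolar cycloaddition of a nitrile imine to an alkene.

What has to be known before anyone quotes a barrier for this step? The first thing is where the structures came from. The saddle point and the minima on both sides were optimised at B3LYP-D3(BJ)/def2-SVP, and every other level in this account is a single point on those structures. The second thing is the convention behind each number. Here the level is B3LYP-D3(BJ)/def2-SVP in the gas phase, energies are told in electronic energy and a barrier is measured from the separated molecules, save where something else is named. Two questions stay open. How much does the barrier shift from one level to the next, and in which direction?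

Start with the correction term, the one thing that separates two of these levels. At B3LYP-D3(BJ)/def2-SVP, in electronic energy, the D3(BJ) dispersion term lowers the barrier, counted from the separated molecules, by 5.8 kcal/mol. Now the basis set alone is changed, twice. From B3LYP-D3(BJ)/def2-SVP to B3LYP-D3(BJ)/6-31G(d)//B3LYP-D3(BJ)/def2-SVP the barrier, counted from the separated molecules, falls by 1.1 kcal/mol; both barriers are in electronic energy in the gas phase. From B3LYP-D3(BJ)/def2-SVP to B3LYP-D3(BJ)/def2-TZVP//B3LYP-D3(BJ)/def2-SVP the barrier, counted from the separated molecules, rises by 2.3 kcal/mol; both barriers are in electronic energy in the gas phase. A sceptic still wants another functional, and there are two basis sets to try with it. From B3LYP-D3(BJ)/def2-SVP to M06-2X/6-311+G(d,p)//B3LYP-D3(BJ)/def2-SVP the barrier, counted from the separated molecules, rises by 3.7 kcal/mol; both barriers are in electronic energy in the gas phase. From B3LYP-D3(BJ)/def2-SVP to M06-2X/def2-TZVP//B3LYP-D3(BJ)/def2-SVP the barrier, counted from the separated molecules, rises by 5.7 kcal/mol; both barriers are in electronic energy in the gas phase.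

Only now come the barriers themselves, in the same order of levels, with the geometry's own level at the head. Keeping the structures of the saddle point and of the minima on both sides as B3LYP-D3(BJ)/def2-SVP gave them, the barrier in electronic energy above the separated molecules in the gas phase is 3.6 kcal/mol at B3LYP-D3(BJ)/def2-SVP, 9.4 kcal/mol at B3LYP/def2-SVP, 2.5 kcal/mol at B3LYP-D3(BJ)/6-31G(d), 5.9 kcal/mol at B3LYP-D3(BJ)/def2-TZVP, 7.3 kcal/mol at M06-2X/6-311+G(d,p) and 9.3 kcal/mol at M06-2X/def2-TZVP.

What remains to be asked concerns the two ends of the path, and the levels keep their order. At the geometry's own level the calculation gives a reaction energy that comes to -64.9 kcal/mol between the separate, relaxed molecules of the two sides, in electronic energy at B3LYP-D3(BJ)/def2-SVP in the gas phase. Next comes a reaction energy that comes to -57.1 kcal/mol between the separate, relaxed molecules of the two sides, in electronic energy at B3LYP/def2-SVP//B3LYP-D3(BJ)/def2-SVP in the gas phase. Then stands a reaction energy that comes to -66.3 kcal/mol between the separate, relaxed molecules of the two sides, in electronic energy at B3LYP-D3(BJ)/6-31G(d)//B3LYP-D3(BJ)/def2-SVP in the gas phase. After it comes a reaction energy that comes to -57.8 kcal/mol between the separate, relaxed molecules of the two sides, in electronic energy at B3LYP-D3(BJ)/def2-TZVP//B3LYP-D3(BJ)/def2-SVP in the gas phase. The other functional brings a reaction energy that comes to -69.5 kcal/mol between the separate, relaxed molecules of the two sides, in electronic energy at M06-2X/6-311+G(d,p)//B3LYP-D3(BJ)/def2-SVP in the gas phase. The list closes with a reaction energy that comes to -66.2 kcal/mol between the separate, relaxed molecules of the two sides, in electronic energy at M06-2X/def2-TZVP//B3LYP-D3(BJ)/def2-SVP in the gas phase.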